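The forecaster thought first of a ring ketone giving up its carbonyl group as a small, stable fragment. The structures say as much. In `[O:3]=[C:7]1[CH2:6][NH:8][CH2:9]1` a ring of four atoms holds the carbonyl carbon C7 between two methylene carbons, C6 and C9, and both of these are joined to the nitrogen N8. On the product side C7 leaves with O3 as `[O+:3]#[C-:7]`, and the three remaining heavy atoms stay as the open chain `[NH:8]([CH2-:6])[CH2+:9]`, drawn with a negative charge on C6 and a positive charge on C9. Two bonds must go: C7-C6 breaks, and C7-C9 breaks.

From there the forecaster reasoned toward the geometry of the saddle point. It thought, mistakenly, that a symmetric departure of the carbonyl fragment would be awkward for the orbitals of so small a ring; with the nitrogen lone pair taking part, orbital symmetry in fact allows such a departure. The forecaster argued further that the chain left over is uneven in its drawn electron distribution, so the two cleavages should be uneven as well. It therefore expected C7-C6 to be stretched much further at the transition state than C7-C9, with the second bond still within bonding reach. On the energy, the forecaster judged that the open chain with its separated charges should lie well above the ring ketone, even with a stable fragment released. The forecaster concluded that the transition state would be late, and that the barrier should be high.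

The calculation can be taken in the same order, geometry before energy. At the start the ring shows C7-C6 measuring 1.54 Å at the reactant end of the path and C7-C9 measuring 1.54 Å. The saddle point, in which the reacting atoms form a ring of four, has lengths of 2.14 Å for C7-C6 and 2.14 Å for C7-C9 at the transition state. For the electronic side of the picture a convention is needed: by bond order is meant the Wiberg bond order in the IAO basis, by charge the IAO charge, at B3LYP-D3(BJ)/def2-SVP. With that in hand, the bond order of C7-C6 at the transition state, 0.42, and that of C7-C9, 0.42, are about the same. The calculation also gives a synchronicity of 1.00 at the transition state, and along the path C7-C6 and C7-C9 change together. The bonds that stay in the fragments respond too: the calculation gives a C6-N8 bond order of 1.23 at the transition state and an N8-C9 bond order of 1.23, while the carbonyl fragment shows an O3-C7 bond order of 2.22. For the charges on the two methylene carbons the calculation gives -0.25 e on C6 and -0.25 e on C9. As to how far the cleavage has gone, the two breaking bonds have made 59% of their change in bond order on average.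

The energies need their own convention: barriers are counted from the minimum at the reactant end of the path; unless something else is named they are given in electronic energy, in the gas phase, at ωB97M-V/def2-TZVP//B3LYP-D3(BJ)/def2-SVP. The climb from the ring ketone to the saddle point comes out as a 42.0 kcal/mol barrier in electronic energy above the minimum at the reactant end of the path at ωB97M-V/def2-TZVP//B3LYP-D3(BJ)/def2-SVP in the gas phase. Across the three functionals, the same saddle point gives a barrier in electronic energy above the minimum at the reactant end of the path in the gas phase of 37.5 kcal/mol at B3LYP-D3(BJ)/def2-SVP, 39.7 kcal/mol at M06-2X/def2-TZVP and 42.0 kcal/mol at ωB97M-V/def2-TZVP. For the step as a whole the calculation gives a reaction energy of 30.6 kcal/mol in electronic energy between the minima at the two ends of the path at ωB97M-V/def2-TZVP//B3LYP-D3(BJ)/def2-SVP in the gas phase.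

What remains is the comparison, item by item. On the bond that was thought to run ahead: the blind forecast of 2.35 Å for C7-C6 at the transition state came out 0.21 Å too long. On its partner: the forecast of 1.95 Å for C7-C9 came out 0.19 Å too short. On the place of the saddle point along the path: the blind forecast that the transition state would be late does not hold: the transition state is central. On the height of the climb: the blind forecast of 50.0 kcal/mol for the barrier in electronic energy above the minimum at the reactant end of the path at ωB97M-V/def2-TZVP//B3LYP-D3(BJ)/def2-SVP in the gas phase came out 8.0 kcal/mol too high.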